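`c1(c([nH]c(OC[CH:9]=[CH2:2])[c:1]c1Cc1ccccc1)=O)C#N`

How close do C1 and C9 stand at the transition state here, and what does reaching it cost? Take the drawn reaction: `c1(c([nH]c(OC[CH:9]=[CH2:2])[c:1]c1Cc1ccccc1)=O)C#N>>[CH2:2][C@@H:9]1COc2[nH]c(c(C#N)c(Cc3ccccc3)[c:1]12)=O`.

Read the left side with me. C1 is a ring carbon with an unpaired electron, and the drawing gives it neither hydrogen nor substituent. What are its neighbours? On one side sits the ring carbon with the benzyl group, on the other the ring carbon with the oxygen of the allyl group. That chain runs from the oxygen through a methylene carbon to C9, and C9 is double-bonded to the terminal carbon C2.

Which bonds change? The new bond C9-C1 forms, joining C1 to the inner carbon of the double bond. C2-C9 falls to a single bond, and on the right C2 is a methylene end that carries the unpaired electron. Read left to right, the step is a five-membered ring closure by an aryl radical onto an allyl group.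

Take the double bond on the left: you have C2-C9 of length 1.32 Å at the reactant end. And at the transition state, how far apart are the reacting carbons? The optimised structure shows C9-C1 measuring 2.34 Å at the saddle and C2-C9 at 1.34 Å at the saddle point. What about the closed ring? There you find a C9-C1 distance of 1.52 Å in the path's last minimum and C2-C9 at 1.48 Å in the path's last minimum.

Now for the cost. For all the energies, the scale is gas-phase electronic energy, from the path's first minimum. The source of both energies and geometries is OrbMol v2 (a neural network potential). How high is the climb to the transition state? Closing this ring faces a barrier of 1.8 kcal/mol. And where does the step finish? The calculation gives a reaction energy that comes to -35.7 kcal/mol from one end of the path to the other. The path was followed from one initial conformer. The potential was fitted to ωB97M-V in def2-TZVPD.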